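In `CC(=O)[N-:4]/[N+:1](C)=[N:8]/C.CCOC(=O)[C:9]#[CH:7]>>CCOC(=O)[C:9]1=[CH:7][N:8](C)[N:1](C)[N:4]1C(C)=O` two bonds have to be made, N8-C7 and N4-C9, and no bond in the drawing is broken outright. Two others lose order: N8-N1 drops to a single bond, and C7-C9 drops to a double bond.

One reactant, `C/[N:8]=[N+:1](\C)[N-:4]C(C)=O`, is an open chain of three nitrogen atoms. N4 stands at one end and carries an acetyl group and a formal negative charge. N1, in the centre, carries a methyl group and a formal positive charge, and it is double-bonded to N8, which carries the second methyl group at the other end of the chain. The other reactant, `[CH:7]#[C:9]C(=O)OCC`, is a terminal alkyne: C9 bears the ethyl ester group and C7 bears the hydrogen.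

The two ends of the nitrogen chain meet the two ends of the alkyne. N8 joins C7, the carbon with the hydrogen, and N4 joins C9, the carbon with the ester group. N1 gains no new partner and stays between N4 and N8. The product is `CCOC(=O)[C:9]1=[CH:7][N:8](C)[N:1](C)[N:4]1C(C)=O`, whose ring has five members, three nitrogen and two carbon. Going round it from C9, one passes C7, N8, N1 and N4. The product is drawn neutral, with the formal charges of N4 and N1 gone. All three nitrogen atoms now carry three single bonds, and the one double bond of the ring lies between C7 and C9.

The drawing tells which atoms connect, and it leaves open the height of the climb. How high is it for this addition?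

Each number in a solvent rests on single points at the gas-phase geometries, in electronic energy at B3LYP-D3(BJ)/def2-SVP, and is set against the gas phase; the barrier is counted from the complex of the two partners; up to 0.5 kcal/mol counts as about the same.

The calculation gives the addition a barrier of 14.3 kcal/mol in the gas phase.

The two methyl groups, on N1 and N8, stand on neighbouring atoms of the product ring.

For acetonitrile, the conductor-like model lowers the barrier by 1.2 kcal/mol; SMD lowers it by 2.0 kcal/mol.

For toluene, the conductor-like model lowers the barrier by 0.6 kcal/mol; SMD lowers it by 1.6 kcal/mol.

Of the two solvents in the conductor-like model, acetonitrile gives the lower barrier, by 0.6 kcal/mol.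

The acetyl group on N4 and the ester group on C9 also end up on neighbouring ring atoms.

By charge is meant the IAO charge.

The labelled atoms are N4, N1 and N8 of the nitrogen chain and C7 and C9 of the alkyne; at them N8-C7 and N4-C9 form, N8-N1 drops to a single bond and C7-C9 drops to a double bond.

At the transition state the labelled atoms bear 0.15 e less charge, signs aside, than at the reactant end of the path.

In every 100 steps computed alike whose labelled atoms bear over 0.10 e less charge, signs aside, at the transition state, acetonitrile in the conductor-like model lowers the barrier in 31, raises it in 33 and leaves it about the same in 36: this step belongs to the 31 with the lower barrier; in SMD acetonitrile lowers this step's barrier.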